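`C[S@:3](=[O:1])[CH2:8][CH2:9]C(F)(F)F`

In the reaction as drawn, a methyl group and the oxygen O1 sit on the sulfur S3, and a trifluoromethyl group sits on C9: `C[S@:3](=[O:1])[CH2:8][CH2:9]C(F)(F)F>>C[S:3][OH:1].FC(F)(F)[CH:9]=[CH2:8]`. The step drawn here, read from left to right, is a sulfoxide syn elimination.

What is the reactant? It is a neutral open-chain sulfoxide. S3 is bonded to the methylene carbon C8, and C8 is bonded to the methylene carbon C9. C9 carries H9, another hydrogen and the trifluoromethyl group. O1 is drawn doubly bound to sulfur, and S3 is drawn as a stereocentre, its three groups being the methyl group, O1 and the fluorinated chain.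

Which atoms take part? Five named atoms do: O1, S3, C8, C9 and H9. O1 stands on S3 at one end of the reacting stretch, and H9 stands on C9 at the other, with C8 between S3 and C9. The methyl group on sulfur and the trifluoromethyl group on C9 stay attached as drawn.

Which bonds change? H9 passes from carbon to oxygen: H9-C9 breaks and H9-O1 forms. In the same step C8-S3 breaks, and C9-C8 rises to a double bond.

What is new in the products? One molecule has become two. The sulfenic acid `C[S:3][OH:1]` has a hydroxyl oxygen, O1, singly bound to S3, and S3 now bears only the methyl group and O1, so it is no longer a stereocentre. The alkene `[CH2:8]=[CH:9]C(F)(F)F` has C8 as a methylene end, while C9 bears one hydrogen and the trifluoromethyl group.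

The geometries come from B3LYP-D3(BJ)/def2-SVP; the barriers, electronic energies in the gas phase, count from the reactant at its lowest located minimum. 22.9 kcal/mol at B3LYP-D3(BJ)/def2-SVP, 33.9 kcal/mol at ωB97M-V/def2-TZVP: this step's barrier moves by +11.0 kcal/mol between the two. In its class, 35 steps computed alike, the same change comes to +12.0 kcal/mol in the median and to between +10.6 kcal/mol and +13.9 kcal/mol in eight of ten: this step lies inside that span. A next step of this class computed alike: its barrier at B3LYP-D3(BJ)/def2-SVP plus the class's median, give or take 1.9 kcal/mol, is what to expect at ωB97M-V/def2-TZVP: it held in eight of ten or more of these steps. This step's own sum, 34.9 kcal/mol, misses its barrier at ωB97M-V/def2-TZVP by 1.0 kcal/mol: within the allowance; without the median added the miss is 11.0 kcal/mol; this step is itself among the 35 steps counted.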